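Groups at the reacting atoms, as drawn in `[CH2:2]=[S+:6][O-:5].FC(F)[C:9]1=[CH:8]CCC1>>FC(F)[C@@:9]12CCC[C@@H:8]1[O:5][S:6][CH2:2]2`: C9 carries the difluoromethyl group, C8 carries one hydrogen, and the two share the double bond of a cyclopentene ring. On the other partner, C2 is a bare methylene end, doubly bonded to S6, and O5 hangs on S6. As drawn, from left to right, this step is a 1,3-dipolar cycloaddition of a sulfine (a thiocarbonyl oxide) to an alkene. The ring that holds the reacting double bond sits under the dipole's middle atom, and the group on that ring's reacting carbon points away from that atom. Note to self on the charges: S6 is drawn with a formal plus and O5 with a formal minus, and neither charge is left in the drawn product `FC(F)[C@@:9]12CCC[C@@H:8]1[O:5][S:6][CH2:2]2`. C2-C9 forms at one end of the dipole and O5-C8 forms at the other. C9-C8 drops to a single bond, and C2-S6 drops to a single bond. C9 ends up with four single bonds, to the difluoromethyl carbon, C2, C8 and a ring methylene; C8 ends up with its hydrogen, O5, C9 and a ring methylene. The new ring of the product runs O5, S6, C2, C9, C8, five atoms, and it shares the C9-C8 bond with the cyclopentane ring. C9 and C8 are both drawn as stereocentres. Barriers are told in electronic energy, at B3LYP-D3(BJ)/def2-SVP; the geometries are those optimised in the gas phase, and a solvent model enters by single-point energies on them; barriers are heights above the separated molecules. This step's barrier is 8.4 kcal/mol in the gas phase and 9.5 kcal/mol in a conductor-like polarizable continuum model of toluene, a shift of +1.1 kcal/mol with the change of medium. In the class as counted, 492 steps, the shift of the barrier has +1.3 kcal/mol as its median and +0.7 kcal/mol to +1.9 kcal/mol as the span of eight in ten; this step, itself not counted, lies within that span. With a further step of the class in view, the class's rule gives that step's barrier in the conductor-like model of toluene as the one in the gas phase plus 1.3 kcal/mol, in most cases within 0.6 kcal/mol, the span's greatest distance from the median; the margin speaks of the shift alone and leaves open whether the continuum model is right. For the step at hand, 8.4 kcal/mol plus 1.3 kcal/mol gives 9.7 kcal/mol; the barrier computed in the conductor-like model of toluene is 9.5 kcal/mol; the gap, 0.2 kcal/mol, lies inside the margin; without the 1.3 kcal/mol of the rule the gap is 1.1 kcal/mol.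

How often such an estimate holds was counted on some computed cases of the class; for further cases it may hold less often.

A basis as small as def2-SVP describes oxidised sulfur poorly. For steps of this kind the more reliable ωB97M-V/def2-TZVP puts the gas-phase barrier about 12 kcal/mol higher than B3LYP-D3(BJ)/def2-SVP does, which would make it about 20 kcal/mol for this step.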